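`[H]/[N:5]=[C:4](/C)C[CH2:2][NH:1][OH:6]`

Trace with me the ring of atoms in which the bonds change: C4, N5, H6, O6, N1, C2 and back to C4. At the saddle point these reacting atoms form a ring of six. You start from one chain, `[H]/[N:5]=[C:4](/C)C[CH2:2][NH:1][OH:6]`. C4 carries a double bond to N5 and a methyl group, and one methylene group links it to C2. C2 holds N1, N1 holds O6, and O6 holds H6.

What has to happen along that loop? C2-C4 forms, and the product `C[C:4]1([NH2:5])C[CH2:2]1` has a ring of three carbons as drawn. N5-H6 forms, while O6-H6 breaks. C2-N1 breaks, so N1 and O6 leave as a small molecule of their own, `[NH:1]=[O:6]`. C4-N5 drops to a single bond, and N1-O6 rises to a double bond. Count them: two bonds form, two break, two change their order, all in the same step.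

Now for the energies, and you need a convention for them: unless something else is named, an energy here is an electronic energy at B3LYP-D3(BJ)/def2-SVP in the gas phase, and a barrier is counted from the minimum at the reactant end of the path. The saddle point and the minima on both sides of it were optimised at B3LYP-D3(BJ)/def2-SVP, and each other level is a single point on those structures.

How high is the barrier at the level of the geometries? How far does the number differ at the other levels, and what does the dispersion term do?

Here are the barriers, one level after the other: keeping the structures of the saddle point and of the minima on both sides as B3LYP-D3(BJ)/def2-SVP gave them, the barrier in electronic energy above the minimum at the reactant end of the path in the gas phase is 57.3 kcal/mol at B3LYP-D3(BJ)/def2-SVP, 58.2 kcal/mol at B3LYP/def2-SVP and 67.3 kcal/mol at ωB97M-V/def2-TZVP.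

And the reaction energies? At the level of the geometries you have a reaction energy in electronic energy between the minima at the two ends of the path at B3LYP-D3(BJ)/def2-SVP in the gas phase that comes to 37.1 kcal/mol. With the dispersion term left out, the calculation gives a reaction energy in electronic energy between the minima at the two ends of the path at B3LYP/def2-SVP//B3LYP-D3(BJ)/def2-SVP in the gas phase that comes to 36.2 kcal/mol. The third level yields a reaction energy in electronic energy between the minima at the two ends of the path at ωB97M-V/def2-TZVP//B3LYP-D3(BJ)/def2-SVP in the gas phase that comes to 37.0 kcal/mol.

Now the shifts in the barrier. As for the dispersion term, at B3LYP-D3(BJ)/def2-SVP, in electronic energy, the D3(BJ) dispersion term moves the barrier, counted from the minimum at the reactant end of the path, by 0.8 kcal/mol, which counts as about the same. For the remaining level, set against B3LYP-D3(BJ)/def2-SVP, ωB97M-V/def2-TZVP//B3LYP-D3(BJ)/def2-SVP raises the barrier, counted from the minimum at the reactant end of the path, by 9.9 kcal/mol, both in electronic energy in the gas phase.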